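Methyl member: `C/[N:9]=[N+:2](\C)[N-:7]C(=O)C(F)F.C[C:4]#[CH:8]>>C[N:9]1[N:2](C)[N:7](C(=O)C(F)F)[C:4](C)=[CH:8]1`. Chloro member: `C/[N:9]=[N+:2](\C)[N-:7]C(=O)C(F)F.Cl[C:4]#[CH:8]>>C[N:9]1[N:2](C)[N:7](C(=O)C(F)F)[C:4](Cl)=[CH:8]1`. The two reactions drawn here belong to one class: read from left to right, each is a 1,3-dipolar cycloaddition of an azimine to an alkyne.

The single change: C4 carries a methyl group in the methyl member and a chlorine atom in the chloro member. That makes the alkyne propyne in the methyl member and chloroethyne in the chloro member, and in both C8 is the end carbon with a hydrogen on it. The azimine is one and the same molecule in both: a chain of N9, N2 and N7, drawn with a double bond between N9 and N2, a positive charge on N2 and a negative charge on N7. Note to self, keep the substituents straight: N9 and N2 each bear a methyl group, and N7 bears the difluoroacetyl group through its carbonyl carbon. Two bonds form in each member: N9-C8 forms at one end of the chain and N7-C4 forms at the other. No bond breaks outright in the drawing. N9-N2 drops to a single bond, and C8-C4 goes from triple to double. The varied group sits directly on C4, an atom that takes a new bond. Both products are neutral rings of five atoms, three nitrogens and two carbons, running N9, N2, N7, C4, C8.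

The geometries come from B3LYP-D3(BJ)/def2-SVP for both levels; gaps of 1.0 kcal/mol or less are left uncalled; either member's barrier starts from the separated molecules; electronic energy and the gas phase hold for every barrier here. The methyl member comes to a barrier of 14.0 kcal/mol at M06-2X/def2-TZVP, the chloro member to one of 15.3 kcal/mol: the methyl member has the lower one, by 1.3 kcal/mol. The methyl member's barrier stands at 12.6 kcal/mol and the chloro member's at 13.6 kcal/mol at ωB97M-V/def2-TZVP; with 1.0 kcal/mol between the two, the barriers are too close to call. Going from M06-2X/def2-TZVP to ωB97M-V/def2-TZVP, the barrier of the methyl member moves by -1.4 kcal/mol, that of the chloro member by -1.7 kcal/mol; taken as the chloro member's barrier less the methyl member's, the gap is +1.3 kcal/mol at M06-2X/def2-TZVP and +1.0 kcal/mol at ωB97M-V/def2-TZVP, a move of 0.3 kcal/mol. Over 570 counted pairs, made of 377 reactions of this class, a barrier's move has a median size of 1.0 kcal/mol, a gap's move one of 0.4 kcal/mol, and eight of ten gaps move by no more than 0.8 kcal/mol; counted over the 402 pairs whose gap is called at M06-2X/def2-TZVP: the same order at ωB97M-V/def2-TZVP in 358, the other order in none, too close to call in 44; the count holds this pair too. If a further pair of this class is in question, the estimate of the gap at ωB97M-V/def2-TZVP is the gap at M06-2X/def2-TZVP, to within 0.8 kcal/mol in eight cases of ten; a single barrier is another matter: its median move, 1.0 kcal/mol, is at least twice the gap's, 0.4 kcal/mol; these numbers leave aside how near either level comes to the truth. The gap of this pair moves by 0.3 kcal/mol, which lies within the 0.8 kcal/mol of eight in ten; and the order that is called at M06-2X/def2-TZVP cannot be called at ωB97M-V/def2-TZVP.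

How often such an estimate holds was counted on some computed cases of the class; for further cases it may hold less often.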